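What can be read off the drawing before any number is asked for? The reactant `O=c1cc[cH:9][cH:8]o1` is a six-membered ring holding one oxygen atom and a carbonyl group. C8 is bonded to the ring oxygen, to C9 and to H8. C9 is its neighbour in the ring and carries one hydrogen of its own. In the product `O=C1C=C[CH2:9][C-:8]=[O+]1` the former H8 stands on C9, which now bears two hydrogens, and C8 is left with two neighbours only, drawn with a negative formal charge beside a positively charged ring oxygen. So C8-H8 breaks and C9-H8 forms. The three reacting atoms make a three-membered ring at the transition state.

What would one expect from that alone? The forecaster reasoned that the hydrogen would pass through one bridged arrangement over the carbon-carbon bond, and that a second stage would have nothing to do. It reasoned that the product should cost much energy, since a carbon with two neighbours would be left and the ring's conjugation would be given up. From this cost the forecaster inferred that the transition state should be late. The forecaster pictured C8-H8 as much stretched there with C9-H8 still incomplete, so it expected C8-H8 to change before C9-H8. For the height the forecaster assumed that the reverse shift would need some barrier of its own, which it expected to stand on top of the reaction energy.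

Two conventions have to be fixed before anything can be checked. For the energies, the level is B3LYP-D3(BJ)/def2-SVP in the gas phase and the energies are given in electronic energy, unless something else is named; a barrier is counted from the minimum at the reactant end of the path. For the bonds, bond orders are Wiberg bond orders in the IAO basis and charges are IAO charges.

Where does H8 stand near the start of the stretch, and what has been paid there? The calculation gives that at 7% of the stretch of the path in which the bonds change the electronic energy at B3LYP-D3(BJ)/def2-SVP in the gas phase is 50.8 kcal/mol above the minimum at the reactant end of the path, with C9-H8 at 1.70 Å (bond order 0.06), C8-H8 at 1.15 Å (0.86).

The next thing to look at is the other end: how H8 is held once it has crossed to C9. According to the calculation, at 96% of that stretch the energy is 69.0 kcal/mol, with C9-H8 at 1.13 Å (bond order 0.83), C8-H8 at 1.85 Å (0.07).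

How many stages lie between these ends? On that count, the blind forecast that the path would run in one stage holds: the path has a single stage.

Where on the stretch is the saddle point? According to the calculation, the transition state lies at 50% of the stretch of the path in which the bonds change. On its position, the blind forecast that the transition state would be late does not hold: judged by how far the bond changes have come, the transition state is central.

Do the two bonds to H8 change in a sequence? The calculation gives that C8-H8 reaches half of its change at 44% of the stretch of the path in which the bonds change, and that C9-H8 reaches half of its change at 47% of that stretch. On the sequence, the blind forecast that C8-H8 would change before C9-H8 along the path stays open: the calculation does not settle it.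

How high is the top? Along this path the calculation gives a barrier of 80.1 kcal/mol in electronic energy above the minimum at the reactant end of the path at B3LYP-D3(BJ)/def2-SVP in the gas phase. On the same geometries the second treatment gives a barrier of 75.7 kcal/mol in electronic energy above the minimum at the reactant end of the path at ωB97M-V/def2-TZVP//B3LYP-D3(BJ)/def2-SVP in the gas phase. As for the height, the blind forecast of 75.0 kcal/mol for the barrier in electronic energy above the minimum at the reactant end of the path at B3LYP-D3(BJ)/def2-SVP in the gas phase came out 5.1 kcal/mol too low.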